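Look at the reaction as drawn, before you think about any energy: `COC(=O)[c:6]1c(=O)o[cH:7][cH:2][cH:9]1.F[CH:1]=[CH2:3]>>COC(=O)[C@:6]12C(=O)O[C@H:7]([CH:2]=[CH:9]1)[C@@H:1](F)[CH2:3]2`. What sits on the reacting atoms? In the pyrone ring, C6 carries the methyl ester group and stands next to the ring carbonyl carbon, while C7 carries one hydrogen and is bonded to the ring oxygen. On the alkene, C1 carries the fluorine and C3 is the methylene end. Which bonds have to form? Two bonds form, C6-C3 and C7-C1, and they tie the two alkene carbons across the pyrone ring. Compare the two sides and you can read off the rest: C3-C1 drops to a single bond, C6-C9 and C2-C7 drop to single bonds, and C9-C2 rises to a double bond.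

The step drawn here, read from left to right, is a Diels-Alder reaction of a 2-pyrone with an alkene.

The saddle point and the minima on both sides were optimised at B3LYP-D3(BJ)/def2-SVP, and every other level in this case is a single point on those geometries. How high is the barrier at each level? How far apart do the levels stand? What is the energy of the reaction itself? Keep those questions open for a moment. Before any number, the convention: unless something else is named, an energy here is an electronic energy at B3LYP-D3(BJ)/def2-SVP in the gas phase, and a barrier is counted from the separated molecules.

Take the shifts before the barriers. Which level stands nearest by name to the geometry's own? Set against B3LYP-D3(BJ)/def2-SVP, B3LYP/def2-SVP//B3LYP-D3(BJ)/def2-SVP raises the barrier, counted from the separated molecules, by 9.0 kcal/mol, both in electronic energy in the gas phase.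

Now take a level with a different name in both halves, functional and basis set. Set against B3LYP-D3(BJ)/def2-SVP, M06-2X/6-31G(d)//B3LYP-D3(BJ)/def2-SVP moves the barrier, counted from the separated molecules, by 0.2 kcal/mol, which counts as about the same, both in electronic energy in the gas phase.

Return to the basis set of the geometry's own level and put another functional on it. Set against B3LYP-D3(BJ)/def2-SVP, PBE0-D3(BJ)/def2-SVP//B3LYP-D3(BJ)/def2-SVP lowers the barrier, counted from the separated molecules, by 2.8 kcal/mol, both in electronic energy in the gas phase.

What about a third functional on that basis set? Set against B3LYP-D3(BJ)/def2-SVP, ωB97X-D/def2-SVP//B3LYP-D3(BJ)/def2-SVP raises the barrier, counted from the separated molecules, by 3.1 kcal/mol, both in electronic energy in the gas phase.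

Keep that functional and change the basis set alone. Set against B3LYP-D3(BJ)/def2-SVP, ωB97X-D/def2-TZVP//B3LYP-D3(BJ)/def2-SVP raises the barrier, counted from the separated molecules, by 7.1 kcal/mol, both in electronic energy in the gas phase.

You have the shifts, and now you want the heights themselves, in the same order of levels, with the geometry's own level at the head. How high is the barrier? The barrier in electronic energy above the separated molecules in the gas phase, always with the saddle point and the minima on both sides as optimised at B3LYP-D3(BJ)/def2-SVP, comes to 19.0 kcal/mol at B3LYP-D3(BJ)/def2-SVP, 28.0 kcal/mol at B3LYP/def2-SVP, 19.2 kcal/mol at M06-2X/6-31G(d), 16.2 kcal/mol at PBE0-D3(BJ)/def2-SVP, 22.1 kcal/mol at ωB97X-D/def2-SVP and 26.1 kcal/mol at ωB97X-D/def2-TZVP.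

Now turn to the far end of the path, the product against the separated molecules, and keep the same order of levels. The calculation has a reaction energy in electronic energy between the separate, relaxed molecules of the two sides at B3LYP-D3(BJ)/def2-SVP in the gas phase that comes to -26.0 kcal/mol. Next to it stands a reaction energy in electronic energy between the separate, relaxed molecules of the two sides at B3LYP/def2-SVP//B3LYP-D3(BJ)/def2-SVP in the gas phase that comes to -18.1 kcal/mol. Then comes a reaction energy in electronic energy between the separate, relaxed molecules of the two sides at M06-2X/6-31G(d)//B3LYP-D3(BJ)/def2-SVP in the gas phase that comes to -33.4 kcal/mol. After that you have a reaction energy in electronic energy between the separate, relaxed molecules of the two sides at PBE0-D3(BJ)/def2-SVP//B3LYP-D3(BJ)/def2-SVP in the gas phase that comes to -35.8 kcal/mol. The list closes with a reaction energy in electronic energy between the separate, relaxed molecules of the two sides at ωB97X-D/def2-SVP//B3LYP-D3(BJ)/def2-SVP in the gas phase that comes to -33.7 kcal/mol and a reaction energy in electronic energy between the separate, relaxed molecules of the two sides at ωB97X-D/def2-TZVP//B3LYP-D3(BJ)/def2-SVP in the gas phase that comes to -27.8 kcal/mol.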